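`C/[C:9]([C:6](N)=[CH2:8])=[CH:5]\O`

An amino group sits on C6 and a hydroxyl group on C5 in the open-chain diene of `C/[C:9]([C:6](N)=[CH2:8])=[CH:5]\O>>C[C:9]1=[C:6](N)[CH2:8][CH:5]1O`, while C9 carries a methyl group and C8 is a bare methylene end.

A carbon-carbon bond forms, a carbon-carbon single bond becomes a double bond and two carbon-carbon double bonds become single bonds: this step and the other members of its class, steps that start from one molecule, taken from a public data set and computed anew, share this pattern of bonds.

Membership goes by the changing bonds and by which of them share an atom, not by what else the molecule bears; the largest member has 10 non-hydrogen atoms.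

What does the reactant look like along its chain? Four carbons run in the order C8, C6, C9, C5, with double bonds at C6-C8 and C9-C5 on either side of the single bond C6-C9. The amino group stands on one double bond and the hydroxyl group on the other.

Which bonds change? C5-C8 forms, joining the two ends of the chain. C6-C8 drops to a single bond, C9-C5 drops to a single bond, and C6-C9 rises to a double bond. At the saddle point, the reacting atoms form a ring of four atoms.

What is new in the product? It is a cyclobutene, its ring made of C5, C6, C8 and C9. The double bond of the ring has the amino group at one end and the methyl group at the other, and the hydroxyl group stands on the saturated carbon C5, next to the ring methylene C8.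

Both barriers are electronic energies in the gas phase, counted from the minimum at the reactant end of the path, on geometries from B3LYP-D3(BJ)/def2-SVP.

+1.4 kcal/mol: by so much this step's barrier moves from B3LYP-D3(BJ)/def2-SVP, 31.5 kcal/mol, to ωB97M-V/def2-TZVP, 32.9 kcal/mol.

Among the 388 steps of its class computed alike the median move is +1.2 kcal/mol; between -0.1 kcal/mol and +2.5 kcal/mol lie eight of ten: this step lies inside that span.

The class's median move, +1.2 kcal/mol, is smaller than the allowance, so it is the allowance that counts; for a next step computed alike expect the barrier at ωB97M-V/def2-TZVP within 1.3 kcal/mol of its barrier at B3LYP-D3(BJ)/def2-SVP plus the class's median: it held in eight of ten or more of these steps.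

Left as it stands, this step's 31.5 kcal/mol at B3LYP-D3(BJ)/def2-SVP lies 1.4 kcal/mol from its barrier at ωB97M-V/def2-TZVP; with the median added the sum reads 32.7 kcal/mol and misses by 0.2 kcal/mol: within the allowance.

The 388 steps counted include this step.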